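`C=C/[CH:8]=[N+:3](/C)[CH2-:4].COCC[C:9]#[CH:2]`

Two bonds have to be made on this board, C8-C9 and C4-C2, in the reaction `C=C/[CH:8]=[N+:3](/C)[CH2-:4].COCC[C:9]#[CH:2]>>C=C[C@H:8]1[N:3](C)[CH2:4][CH:2]=[C:9]1CCOC`. We draw no bond as breaking outright. C8-N3 drops to a single bond, and C9-C2, a triple bond on the left, stands as a double bond in the ring on the right. N3-C4 is drawn single on both sides.

Let us read the left side slowly. In the ylide we see a vinyl group on C8, a methyl group on N3 and a methylene end at C4, bonded to N3. N3 carries a formal positive charge and C4 a formal negative charge. In the alkyne, C2 is the end that bears hydrogen and C9 is the end that bears the methoxyethyl chain.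

Now the right side. Each alkyne carbon has picked up one new bond: C9 from C8, and C2 from C4. We can go round the ring atom by atom, from N3 to C4, C4 to C2, C2 to C9, C9 to C8, and C8 back to N3. The ring has five members. C8 now holds its hydrogen, the vinyl group, N3 and C9. The formal charges on N3 and C4 are gone.

As drawn, from left to right, this step is a 1,3-dipolar cycloaddition of an azomethine ylide to an alkyne.

We agree on our terms at this point, and then we walk along the path. Unless something else is named, an energy here is an electronic energy at B3LYP-D3(BJ)/def2-SVP in the gas phase and a barrier is counted from the complex of the two partners. The charges are IAO charges and the bond orders are of Wiberg's kind, in the IAO basis.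

Where does the transition state lie? The transition state lies at 25% of the stretch of the path in which the bonds change. What do C8-C9 and C4-C2 look like at that point? 25% of the way along the stretch of the path in which the bonds change, the electronic energy at B3LYP-D3(BJ)/def2-SVP in the gas phase lies 5.3 kcal/mol above the complex of the two partners; C8-C9 measures 2.66 Å (bond order 0.16), C4-C2 measures 2.31 Å (0.27).

What barrier does that make? Our calculation arrives at a barrier of 5.3 kcal/mol at B3LYP-D3(BJ)/def2-SVP in the gas phase, in electronic energy, above the complex of the two partners. Alongside it stands a barrier of 6.7 kcal/mol at ωB97M-V/def2-TZVP//B3LYP-D3(BJ)/def2-SVP in the gas phase, in electronic energy, above the complex of the two partners.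

How far have the two forming bonds come at this saddle point? At the transition state the two forming bonds stand, on average, at 20% of their change in bond order; under 40% counts as early and over 60% as late, so it is early; the per cent of the stretch measures something else, the place on the way. Along the path the bonds change in one stage.

We stay with the same four carbons, C8 and C9, C4 and C2. What lengths do C8-C9 and C4-C2 reach near the close of the stretch? 98% of the way along the stretch of the path in which the bonds change, the electronic energy at B3LYP-D3(BJ)/def2-SVP in the gas phase lies 54.3 kcal/mol below the complex of the two partners; C8-C9 measures 1.65 Å (bond order 0.90), C4-C2 measures 1.54 Å (0.99).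

From the point at 98% of that stretch the energy has 15.3 kcal/mol yet to fall to the minimum at the product end of the path. The step as drawn carries a reaction energy of -69.6 kcal/mol at B3LYP-D3(BJ)/def2-SVP in the gas phase, in electronic energy, between the minima at the two ends of the path.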